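`[CH:6]#[N+:7][NH-:4].CC(=O)O[C:9]1=[CH:2]CCC1`

Bonds to make: C6-C9 and N4-C2, in the step drawn as `[CH:6]#[N+:7][NH-:4].CC(=O)O[C:9]1=[CH:2]CCC1>>CC(=O)O[C@:9]12CCC[C@H:2]1[NH:4][N:7]=[CH:6]2`. The step drawn here, read from left to right, is a 1,3-dipolar cycloaddition of a nitrile imine to an alkene.

Notes on the left side. One partner, `[CH:6]#[N+:7][NH-:4]`, is the nitrile imine: a chain of three atoms, C6, N7 and N4, with a formal plus charge on N7 and a formal minus charge on N4. C6 carries one hydrogen, and N4 carries one hydrogen. The other partner, `CC(=O)O[C:9]1=[CH:2]CCC1`, is a cyclopentene with its double bond between C9 and C2. C9 bears the oxygen of an acetate group, and C2 carries one hydrogen.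

The right side is a single molecule, `CC(=O)O[C@@:9]12[CH:6]=[N:7][NH:4][C@@H:2]1CCC2`, made of two five-membered rings that share the C9-C2 edge. One ring is the carbocycle of the alkene; the new ring runs C9, C2, N4, N7, C6. No bond breaks as drawn. C9-C2 drops to a single bond. C6-N7 is triple on the left and double on the right. The product carries no formal charges. Its C9 has four neighbours other than hydrogen: the acetate oxygen, C2, C6 and a ring methylene. Its C2 has hydrogen, N4, C9 and a ring methylene, and both centres are drawn with defined stereochemistry.

Only the level of the energy changes: the geometries are those of B3LYP-D3(BJ)/def2-SVP; the energies are electronic, in the gas phase; each reaction energy is taken between the separate, relaxed molecules of the two sides. The reaction energy of this step is -65.0 kcal/mol at B3LYP-D3(BJ)/def2-SVP, -71.1 kcal/mol at ωB97M-V/def2-TZVP; the shift is -6.1 kcal/mol. Among the 323 steps counted for this class, the median shift is -5.1 kcal/mol and eight of ten fall between -6.4 kcal/mol and -2.9 kcal/mol; among those counted, this step lies inside that span. With a further step of this class in hand, the estimate of the reaction energy at ωB97M-V/def2-TZVP is the value at B3LYP-D3(BJ)/def2-SVP less 5.1 kcal/mol, with a margin of 2.2 kcal/mol, that span's farthest reach from its median; that margin is on the change of level alone. Worked on this step, -65.0 kcal/mol less 5.1 kcal/mol makes -70.1 kcal/mol; at ωB97M-V/def2-TZVP the calculation gives -71.1 kcal/mol; the difference, 1.0 kcal/mol, is inside the margin.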